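`N[N:2]([C:4](=O)O)[CH2:8]N`

An amino group, a carboxyl group and a methylene carbon sit on N2 in the reaction as drawn: `N[N:2]([C:4](=O)O)[CH2:8]N>>N/[N:2]=[CH:8]/N.O=[CH:4]O`.

In this step, as in every member of its class, a carbon-hydrogen bond forms, a carbon-hydrogen bond breaks, a carbon-nitrogen bond breaks and a carbon-nitrogen single bond becomes a double bond; the members are steps that start from one molecule, all from two public data sets and recomputed here. The sorting looks at the changing bonds and at which of them share an atom, at nothing beyond in the molecule; the members hold up to 10 non-hydrogen atoms.

What is the starting molecule? It is one open chain with no ring, built round N2, a nitrogen bound to three heavy atoms: the nitrogen of the amino group, C4 and C8. C4 is the carbon of the carboxyl group and bears a carbonyl oxygen and a hydroxyl group as well as its bond to N2. C8 is the methylene carbon; it bears an amino group of its own and two hydrogens, of which H8 is one.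

Which bonds change at these atoms? N2-C4 breaks, and the carboxyl carbon is lost from N2. C8-H8 breaks and C4-H8 forms, with the same hydrogen H8 in both bonds. C8-N2 rises to a double bond. At the saddle point the reacting atoms N2, C4, H8 and C8 form a ring of four atoms.

What is new in the products? The one molecule gives two. In `N/[CH:8]=[N:2]/N` the new carbon-nitrogen double bond joins C8, now with one hydrogen and its amino group, to N2, now with its amino group alone. In `O=[CH:4]O`, formic acid, C4 now bears the former H8 in place of N2.

Both barriers count from the minimum at the reactant end of the path, at B3LYP-D3(BJ)/def2-SVP, with geometries and harmonic frequencies of that level, as an ideal gas at 298.15 K and 1 atm; in this class one molecule passes through the saddle point. To reach a free energy of activation the electronic barrier is corrected for zero-point energy, for thermal enthalpy and, through minus the temperature times its change, for entropy. This step's barrier goes from 74.5 kcal/mol in electronic energy to 71.7 kcal/mol in free energy: by -2.8 kcal/mol. The class is counted over 83 steps: their median correction is -3.5 kcal/mol, and four in five of them fall between -5.1 kcal/mol and -2.4 kcal/mol; the step told here lies inside that range. To estimate a further step of this class, take 3.5 kcal/mol off its electronic barrier and expect to be within 1.6 kcal/mol, as for at least four in five counted steps. 74.5 kcal/mol less 3.5 kcal/mol leaves 71.0 kcal/mol; computed: 71.7 kcal/mol; the gap, 0.7 kcal/mol, lies inside the margin.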